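`c1coc(C[C:2](Cc2ncco2)=[O+:4][O-:1])n1`

What happens to the atoms in this step, and what margin should I keep when I carry its result to a further step of the same class?

Start at C2, the reacting carbon: two methylene groups sit on it, and each methylene carries an oxazole ring, as the reaction shows: `c1coc(C[C:2](Cc2ncco2)=[O+:4][O-:1])n1>>c1coc(C[C:2]2(Cc3ncco3)[O:1][O:4]2)n1`. As drawn, from left to right, this step is a closure of a carbonyl oxide to a dioxirane.

Let us take the left side slowly. C2 has three neighbours there, the two methylene carbons and O4, and C2-O4 is drawn as a double bond. O4 carries a formal positive charge and has O1 as its second neighbour. O1 stands at the end of the chain, with O4 as its one partner and a formal negative charge. C2 bears no hydrogen, and the two groups on it are identical. Each oxazole ring is a five-membered ring of three carbons, one oxygen and one nitrogen, and its methylene is attached at the ring carbon between the ring oxygen and the ring nitrogen.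

Now the right side. The product carries no formal charges and contains a three-membered ring of one carbon and two oxygens. From left to right, C2-O1 forms: this is the one new bond, and it joins the reacting carbon to the oxygen at the chain end. C2-O4 drops to a single bond. No bond breaks as drawn. O1 now has two partners, O4 and C2. C2 now has four neighbours: the two methylene carbons, O1 and O4.

The energies are electronic, in the gas phase; each reaction energy is taken between the reactant and the product, each at its lowest located minimum; both levels are run on one set of geometries, from B3LYP-D3(BJ)/def2-SVP. The reaction energy of this step is -19.3 kcal/mol at B3LYP-D3(BJ)/def2-SVP, -17.6 kcal/mol at B3LYP-D3(BJ)/def2-TZVP: the reaction energy shifts by +1.7 kcal/mol. Over 32 counted steps of this class, the median shift is +2.0 kcal/mol, with eight of ten between +1.1 kcal/mol and +2.6 kcal/mol; this step, one of those counted, lies inside that span. For a further step in this class, add 2.0 kcal/mol to its reaction energy at B3LYP-D3(BJ)/def2-SVP to estimate the one at B3LYP-D3(BJ)/def2-TZVP, usually to within 0.9 kcal/mol (how far that span reaches from its median); what the margin covers is the shift's spread among the counted steps, not the error of either level. Worked on this step, -19.3 kcal/mol plus 2.0 kcal/mol makes -17.3 kcal/mol; the value computed at B3LYP-D3(BJ)/def2-TZVP is -17.6 kcal/mol, a gap of 0.3 kcal/mol, inside the margin; taken over unchanged, the value at B3LYP-D3(BJ)/def2-SVP would lie 1.7 kcal/mol from the one at B3LYP-D3(BJ)/def2-TZVP.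

How often such an estimate holds was counted on some computed cases of the class; for further cases it may hold less often.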